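Look with me at the groups on the reacting atoms in `CCOC(=O)[C:5](=[O:10])[CH:2]=[C:4]=[O:1].C[CH:6]=[O:3]>>CCOC(=O)[C:5]1=[CH:2][C:4](=[O:1])[O:3][C@H:6](C)[O:10]1`. As drawn, from left to right, this step is a [4+2] cycloaddition of an alpha-oxoketene with a carbonyl compound to a 1,3-dioxin-4-one.

What do you have on the left? One molecule is `CCOC(=O)[C:5](=[O:10])[CH:2]=[C:4]=[O:1]`. Its ketone carbon C5 carries O10 and the ethyl ester group, and its ketene carbon C4 is joined to C2 by a double bond, with a single hydrogen on C2. The other molecule is acetaldehyde, `C[CH:6]=[O:3]`, whose carbonyl carbon C6 carries a methyl group and a hydrogen.

And on the right? You find one molecule, `CCOC(=O)[C:5]1=[CH:2][C:4](=[O:1])[O:3][C@H:6](C)[O:10]1`, built on a six-membered ring of C5, C2, C4, O3, C6 and O10.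

Which bonds are new? Two bonds form. In O10-C6, the ketone oxygen of the first molecule is joined to the aldehyde carbon. In C4-O3, the aldehyde oxygen is joined to the ketene carbon.

Which bonds are gone? The drawing marks none as broken outright, but three double bonds of the left side are single on the right: C6-O3 drops to a single bond, O10-C5 drops to a single bond, and C2-C4 drops to a single bond. Meanwhile, C5-C2 rises to a double bond.

What is new at C6? It is a stereocentre in the product, drawn with one defined configuration.

The class is one in which two molecules become one; the two reaction energies told here are taken between the separate, relaxed molecules of the two sides, as the product side's energy less the reactant side's; geometries, harmonic frequencies and energies are all computed at B3LYP-D3(BJ)/def2-SVP in the gas phase. A correction of +5.6 kcal/mol leads from this step's reaction energy of -30.9 kcal/mol in electronic energy to -25.3 kcal/mol with zero-point energy. Zero-point energy is what vibrations hold even at absolute zero; one molecule made from two has more vibrations than the two had together. Whatever the class, over 22,029 computed steps in which two molecules become one, the largest with 28 non-hydrogen atoms, the median correction is +4.5 kcal/mol, four in five from +3.4 kcal/mol to +5.6 kcal/mol; so a step of no known class is estimated by its electronic reaction energy plus 4.5 kcal/mol, with 1.1 kcal/mol as the margin. That margin comes from the classes counted, most of them cycloadditions, and holds less often outside them. +5.1 kcal/mol is the median correction of 473 counted steps of this one class; four in five of them lie from +4.4 kcal/mol to +6.4 kcal/mol; the step told here stands inside that range. With the class known, add 5.1 kcal/mol to a further step's electronic reaction energy to get the one with zero-point energy, with a margin of 1.3 kcal/mol (how far that range reaches from its median); what the margin covers is the correction's spread, not the error of a reaction energy. On this step, by the count of molecules alone, -30.9 kcal/mol plus 4.5 kcal/mol gives -26.4 kcal/mol, 1.1 kcal/mol from the computed -25.3 kcal/mol: inside the count's margin of 1.1 kcal/mol. The class's rule on this step: -30.9 kcal/mol plus 5.1 kcal/mol gives -25.8 kcal/mol, 0.5 kcal/mol from the computed -25.3 kcal/mol, inside the class's margin of 1.3 kcal/mol; here the class's rule comes nearer.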